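Which groups sit on or next to the reacting atoms of `C1CC[CH:9]=[C:5]([CH:3]=[CH2:2])C1.c1ccc([CH:8]=[S:4])cc1>>c1ccc([C@@H:8]2[CH2:2][CH:3]=[C:5]3CCCC[C@H:9]3[S:4]2)cc1`?

The step drawn here, read from left to right, is a hetero-Diels-Alder reaction of a diene with a thiocarbonyl compound.

What does the diene bring? In `[CH2:2]=[CH:3][C:5]1=[CH:9]CCCC1` the four diene carbons run C2, C3, C5, C9. C2 is a methylene end and carries two hydrogens. C3 carries one hydrogen and links that end to C5. C5 and C9 both belong to a six-membered carbocycle. C5 bears the vinyl group and a ring methylene, and C9 bears one hydrogen and a ring methylene.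

What does the thiocarbonyl compound bring? In `[S:4]=[CH:8]c1ccccc1` C8 is double-bonded to S4 and bears a phenyl group and one hydrogen. S4 bears no further group.

Which bonds change? C2-C8 forms, and C9-S4 forms. C8-S4 drops to a single bond. C2-C3 drops to a single bond, C5-C9 drops to a single bond, and C3-C5 rises to a double bond.

What shape has the transition state? At the saddle point the reacting atoms form a ring of six atoms, and the shape is exo, with the phenyl group as reference.

What is new in `[CH:3]1=[C:5]2CCCC[C@H:9]2[S:4][C@H:8](c2ccccc2)[CH2:2]1`? A six-membered ring containing sulfur is new, and it shares C5 and C9 with the carbocycle. C8 now bears S4, C2, the phenyl group and a hydrogen, and C9 now bears S4 and a hydrogen; both are stereocentres as drawn.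

Counted from the separated molecules: electronic energies, gas phase, geometries from B3LYP-D3(BJ)/def2-SVP throughout.

-11.4 kcal/mol: by so much this step's barrier moves from B3LYP/def2-SVP, 14.2 kcal/mol, to B3LYP-D3(BJ)/def2-SVP, 2.8 kcal/mol.

In its class the 148 steps computed alike have a median move of -12.4 kcal/mol; eight of ten of those steps lie between -14.7 kcal/mol and -9.6 kcal/mol: this step lies inside that span.

For a next step of this class computed alike, add the class's median to its barrier at B3LYP/def2-SVP and allow 2.8 kcal/mol either way for the barrier at B3LYP-D3(BJ)/def2-SVP: in eight of ten cases or more a counted step stayed within the allowance.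

With no median added, this step's two barriers, 14.2 kcal/mol and 2.8 kcal/mol, are 11.4 kcal/mol apart; the sum with the median is 1.8 kcal/mol, 1.0 kcal/mol the distance left: within the allowance.

This step belongs to the 148 steps counted.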